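Which bonds have to be made and broken in `COCc1ccc[n:5][c:2]1[N:9]=[N+:7]=[N-:1]>>COCc1ccc[n:5]2[c:2]1[n:9][n:7][n:1]2`? The step drawn here, read from left to right, is an azide-tetrazole ring closure. One bond is made, N5-N1, and no bond breaks.

So what do you start from? The reactant is built on a pyridine ring: six ring atoms, one of them the nitrogen N5. Next to N5 stands C2, and C2 carries the azide chain, with N9, N7 and N1 in a row. As drawn, N9 is held to C2 by a single bond, N9 is doubly bonded to N7, and N7 is doubly bonded to N1. You see a formal plus charge on N7 and a formal minus charge on N1.

What else sits nearby? The other ring carbon bonded to C2 bears the methoxymethyl group, and the remaining three ring carbons bear hydrogen. N5 has no substituent: its two bonds are ring bonds, one of them to C2.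

How does the chain connect to the ring? Its end atom, N1, bonds to the ring nitrogen N5. The order of C2-N9, drawn single in the azide, goes up. The order of N7-N1, drawn double in the azide, goes down, and so does that of N9-N7.

What is new in `COCc1ccc[n:5]2[n:1][n:7][n:9][c:2]12`? You now have a five-membered ring of C2, N9, N7, N1 and N5, four nitrogens and one carbon, fused to the pyridine ring at C2 and N5. N5 bears three ring bonds, N1 has two nitrogen neighbours, and the drawing carries no formal charges.

The geometries come from B3LYP-D3(BJ)/def2-SVP; the barriers, electronic energies in the gas phase, count from the reactant at its lowest located minimum. -0.1 kcal/mol: by so much this step's barrier moves from B3LYP-D3(BJ)/def2-SVP, 20.0 kcal/mol, to ωB97M-V/def2-TZVP, 19.9 kcal/mol. Among the 355 steps of its class computed alike the median move is -0.4 kcal/mol; between -1.0 kcal/mol and +0.8 kcal/mol lie eight of ten: this step lies inside that span. Between B3LYP-D3(BJ)/def2-SVP and ωB97M-V/def2-TZVP the class's median move is small, -0.4 kcal/mol: on a next step of this class computed alike it is the allowance that counts: 1.2 kcal/mol around the barrier at B3LYP-D3(BJ)/def2-SVP with the median added, as in eight of ten or more of these steps. On this step itself 20.0 kcal/mol with the median added gives 19.6 kcal/mol, 0.3 kcal/mol from the 19.9 kcal/mol at ωB97M-V/def2-TZVP: within that allowance.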